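Problem. Take the fragmentation `[H]/N=[C:9](\[O:6][C:3](=C)C)[CH2:5][CH3:7]>>[CH2:7]=[CH2:5].C=[CH:3]C.N=[C:9]=[O:6]`, in which one molecule gives ethene, propene and isocyanic acid by way of a six-membered transition state. How high is the barrier, and which of C3-H7 and C5-C9 is further along at the transition state? For the convention of the answer: the level is B3LYP-D3/TZVP in the gas phase and the energies are given in electronic energy, unless something else is named; a barrier is counted from the reactant as the data set optimised it on its own. The RGD1 data set gives the energies, at B3LYP-D3/TZVP; ours, on the set's geometries, are the bond orders and charges, at B3LYP-D3(BJ)/def2-SVP; the set assigned the saddle point to this reaction with a trained classifier, and it reports no path followed from it at a DFT level.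

Solution. Read the reactant `[H]/N=[C:9](\[O:6][C:3](=C)C)[CH2:5][CH3:7]` for what is bonded to what. C9 is the imidate carbon. It carries the imine nitrogen, the oxygen O6 and the ethyl group, whose atoms are C5 and C7. O6 is bonded to C3, the substituted carbon of the isopropenyl group. H7 is one of the hydrogens on the terminal carbon C7.

Now the products. Propene has the former H7 on C3, so C3-H7 forms and C7-H7 breaks. Ethene is C5 and C7 alone, so C5-C9 breaks and C5-C7 rises to a double bond. Isocyanic acid keeps C9 and O6, so C3-O6 breaks and C9-O6 rises to a double bond. The reacting atoms C3, H7, C7, C5, C9 and O6 close a ring of six, with four bonds made or broken in one step.

What does that ring look like at the saddle point? The calculation gives C3-H7 at 1.25 Å and C7-H7 at 1.32 Å and C5-C9 at 1.62 Å and C3-O6 at 2.35 Å at the transition state.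

How far has each bond come? On the meaning of the terms: by bond order is meant the Wiberg bond order in the IAO basis, by charge the IAO charge, at B3LYP-D3(BJ)/def2-SVP on the data set's geometries. For the hydrogen shift, C3-H7 stands at 56% of its change in bond order at the transition state, and C7-H7 stands at 57% of its change in bond order. For the two heavy-atom cleavages, C3-O6 stands at 81% of its change in bond order, and C5-C9 stands at 20% of its change in bond order. On the pair that the problem asks about: at the transition state, C5-C9 is less advanced than C3-H7. Between the two heavy-atom bonds, the bond order of C3-O6 at the transition state, 0.18, is smaller than that of C5-C9, 0.79.

How evenly do the four bonds share the change, and where does the saddle point stand between the two sides? The calculation gives a synchronicity of 0.79 at the transition state, and the four forming and breaking bonds have made 54% of their change in bond order on average at the transition state. By that measure this is a central transition state.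

How high is the climb? The calculation gives a barrier of 83.3 kcal/mol in electronic energy at B3LYP-D3/TZVP in the gas phase (above the reactant as the data set optimised it on its own). What does splitting one molecule into three cost? The result is an 18.2 kcal/mol reaction energy in electronic energy at B3LYP-D3/TZVP in the gas phase (between the molecules of the two sides, each as the data set optimised it on its own). For the back reaction of the three products, the calculation gives a reverse barrier of 65.1 kcal/mol in electronic energy at B3LYP-D3/TZVP in the gas phase (above the separate products, each as the data set optimised it on its own).

In short: a barrier of 83.3 kcal/mol in electronic energy at B3LYP-D3/TZVP in the gas phase (above the reactant as the data set optimised it on its own); C3-H7 further along than C5-C9 at the transition state.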